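Look at the board with me, everyone: `C1CC1[C:2]#[N+:4][O-:8].COC(=O)[C:9]#[C:1]C(F)(F)F>>COC(=O)[c:9]1[c:2](C2CC2)[n:4][o:8][c:1]1C(F)(F)F`.

The forecaster's first thought was that the ester on C9 and the trifluoromethyl group on C1 would make this triple bond an excellent partner for the nitrile oxide.

The step drawn here, read from left to right, is a 1,3-dipolar cycloaddition of a nitrile oxide to an alkyne.

Partner A is `[O-:8][N+:4]#[C:2]C1CC1`, which bears C2, N4 and O8, and partner B is `COC(=O)[C:9]#[C:1]C(F)(F)F`, which bears C1 and C9.

What can you read off the drawing before anyone computes a thing? C2 carries the cyclopropyl ring and is triple-bonded to N4, which has a formal positive charge, and N4 is bonded to O8, which has a formal negative charge. On the other side, C9 carries the ester group, C1 carries the trifluoromethyl group, and a triple bond joins them. Two bonds form, C2-C9 and O8-C1, so a five-membered ring closes.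

Which of those two contacts should be the shorter at the transition state? The forecaster mistook C2 for the more nucleophilic end of partner A; in a nitrile oxide that end is the oxygen. It expected C2-C9 to be the more developed bond, with the shorter distance. The forecaster argued that the trifluoromethyl group on C1 would keep O8 further away. It expected O8-C1 to be the longer contact for that reason.

How high should the climb be from the complex of the two partners? The forecaster reasoned that a reactive nitrile oxide meeting so activated a triple bond would keep that climb in check. And where on the path should the saddle point sit? The forecaster expected an early transition state with both forming bonds still long.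

Now open the calculation and start with the geometry, the thing you can picture. Where does the carbon end stand? The optimised structure has a C2-C9 distance of 2.30 Å at the transition state. The forecast of 2.18 Å for C2-C9 is 0.12 Å shorter than the calculated value and counts as a hit. And the oxygen end? Here the saddle point shows an O8-C1 distance of 2.17 Å. The forecast of 2.40 Å for O8-C1 is 0.23 Å longer than the calculated value. The guess that C2-C9 would be the shorter contact and O8-C1 the longer does not hold. For scale, the product end has a C2-C9 distance of 1.44 Å at the product end of the path and an O8-C1 distance of 1.33 Å.

What motion carries the partners through this point? The saddle point has a single imaginary frequency of 364i cm-1. Of the stretching of the two forming bonds in the imaginary mode, C2-C9 makes up 65%.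

Next comes a definition you will need: by bond order is meant the Wiberg bond order in the IAO basis, by charge the IAO charge, at B3LYP-D3(BJ)/def2-SVP. How far have the bonds come? The bond order of C2-C9 at the transition state, 0.21, and that of O8-C1, 0.24, are about the same. Measured against the whole path, the two forming bonds have made 18% of their change in bond order on average at the transition state. The calculation also assigns a synchronicity of 0.96 at the transition state, and the path runs in one stage. On where the saddle point sits: the blind forecast that the transition state would be early holds: the saddle point is early.

Now for the energies. The setting, unless another is named: electronic energy with zero-point energy, ωB97M-V/def2-TZVP//B3LYP-D3(BJ)/def2-SVP, the gas phase, with a barrier measured from the complex of the two partners. What do the two partners pay to reach this shape? The electronic distortion energy of partner B at B3LYP-D3(BJ)/def2-SVP in the gas phase, 7.1 kcal/mol, is smaller than that of partner A, 14.7 kcal/mol. What do they get back? The calculation gives an electronic interaction energy of -18.6 kcal/mol between the two distorted partners at the transition state at B3LYP-D3(BJ)/def2-SVP in the gas phase. And the step as a whole? The path comes out with a -82.1 kcal/mol reaction energy in electronic energy with zero-point energy between the minima at the two ends of the path at ωB97M-V/def2-TZVP//B3LYP-D3(BJ)/def2-SVP in the gas phase.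

Now the climb itself: how high is it? Keeping the structures of the saddle point and of the minima on both sides as B3LYP-D3(BJ)/def2-SVP gave them, the barrier in electronic energy with zero-point energy above the complex of the two partners in the gas phase is 10.7 kcal/mol at B3LYP-D3(BJ)/def2-SVP, 13.4 kcal/mol at M06-2X/6-311+G(d,p), 12.6 kcal/mol at M06-2X/6-31G(d), 13.1 kcal/mol at ωB97X-D/6-311+G(d,p) and 11.7 kcal/mol at ωB97M-V/def2-TZVP. The blind forecast of 12.5 kcal/mol for the barrier in electronic energy with zero-point energy above the complex of the two partners at ωB97M-V/def2-TZVP//B3LYP-D3(BJ)/def2-SVP in the gas phase lies 0.8 kcal/mol over the calculated value and counts as a hit.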